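What is drawn is this: `n1c2n(c(cc2[c:7]([Cl:1])nc1N)-c1cc(ccc1)Cl)C.c1(F)cc[c:4](cc1)[O-:3]>>c1[c:4](ccc(c1)F)[O:3][c:7]1c2cc(-c3cc(ccc3)Cl)n(c2nc(N)n1)C.[Cl-:1]`. C7 carries Cl1, and its two ring neighbours are a nitrogen and a carbon shared by the two fused rings. That nitrogen is bonded in turn to the carbon that bears the amino group. The methyl group and the chlorophenyl group stand on the other ring, and neither touches C7. On the other partner, O3 carries the negative charge and is bonded to C4, and the fluorine stands on the ring carbon opposite C4.

The step is an attack by an anionic nucleophile on an aromatic carbon that carries a halogen.

What has to change? C7-O3 forms and C7-Cl1 breaks, and Cl1 appears on the product side as an anion. The chlorine of the chlorophenyl group stands in the same place on both sides of the drawing. That much is plain, but a drawing gives no distances and no energies. A careful reader has to ask about each of them in turn.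

How long is the carbon-chlorine bond in the reactant? The optimised structure shows a C7-Cl1 separation of 1.74 Å at the reactant end. And what does the saddle point look like, with both bonds to C7 in one picture? Its geometry has 1.93 Å for C7-O3 and 1.77 Å for C7-Cl1 in the transition structure. For comparison, the product has C7-O3 measuring 1.36 Å at the end of the path.

Distances alone leave open how much bonding each contact carries, and that needs a definition: Wiberg bond orders and charges stem from GFN2-xTB. What, then, are the bond orders at the transition state? The computed structure has a bond order of 0.35 for C7-O3 at the saddle point and a bond order of 0.91 for C7-Cl1. Beside O3, the 4-fluorophenoxide shows a bond order of 1.25 for C4-O3.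

Which partner gives electrons? Here the 4-fluorophenoxide has given up charge at the saddle point, and the substrate has taken up charge at the transition state.

Now the energies, and with them the question of what they are. Here the zero is the two partners' complex, with gas-phase electronic energy, save where noted. A neural network potential named OrbMol v2 yielded both energies and geometries.

How high is the saddle point? The calculation shows a barrier of 14.8 kcal/mol. And where does the step finish? For the two sides, the computed value is a reaction energy of -19.7 kcal/mol, from the first minimum to the last, with the products still together as one complex. A single initial conformer lies behind the barrier. The potential was trained to match ωB97M-V/def2-TZVPD. The energy of the saddle point was lowered by three tenths of a kcal/mol, a shift fitted to DFT on like steps.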